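Let us put on the board what the forecaster could see, and what it could not. It had the two drawn structures, the list of bonds that change, and the level and medium; it had no number from the calculation. The reactant is `N/[CH:5]=[CH:8]\[C:4](=O)[CH2:3]N` and the product is `N[CH:5]([CH:8]=[C:4]=O)[CH2:3]N`. We can read the drawings ourselves. In the reactant C3 is a methylene carbon that carries an amino group and is bonded to the carbonyl carbon C4. In the product C3 is bonded to C5, the carbon that also carries the other amino group. Between the two drawings C3-C4 breaks and C3-C5 forms. C4-C8 rises to a double bond, and C8-C5 drops to a single bond. The reacting atoms C3, C4, C8 and C5 make a ring of four atoms at the saddle point, and no bond to hydrogen changes.

Now the forecast. The forecaster pictured C3 held over the three-carbon unit, with both of its changing bonds stretched. The forecaster reasoned that a migrating saturated carbon can use only one lobe of its orbital (a mistake, since it can use both lobes, with inversion) and cannot invert easily, so it expected a costly climb. It thought that the nitrogen on C5 would weaken the breaking bond through the carbonyl group, and that the amino group on C3 would help that carbon to bear partial charge. The forecaster judged that these effects would only trim the barrier. It reasoned that the product gives up the push-pull conjugation of the reactant, so the saddle point should lie on the product side. On that reasoning the forming bond was expected to be somewhat shorter than the breaking one.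

We turn to the geometry. The calculation gives 2.35 Å for C3-C5 and 2.17 Å for C3-C4 at the transition state. For the electronic picture we need a convention: the charges are IAO charges and the bond orders are of Wiberg's kind, in the IAO basis, at B3LYP-D3(BJ)/def2-SVP on the data set's geometries. On how far each bond has come: C3-C5 has made 29% of its change in bond order at the transition state, and C3-C4 has made 61% of its change in bond order. For the pair, on average the two forming and breaking bonds stand at 45% of their change in bond order. The calculation also gives a C4-C8 bond order of 1.54 and a C8-C5 bond order of 1.10. On the migrating carbon and its old partner it places a charge of -0.28 e on C3 and a charge of 0.35 e on C4.

Next we ask how high the saddle point stands. For the energies, the level is B3LYP-D3/TZVP in the gas phase and the energies are given in electronic energy, unless something else is named; a barrier is counted from the reactant as the data set optimised it on its own. The energies are the RGD1 data set's own, at B3LYP-D3/TZVP; the set assigned the saddle point to this reaction with a trained classifier and reports no path followed from it at a DFT level; bond orders and charges are ours, at B3LYP-D3(BJ)/def2-SVP on the data set's geometries. The calculation gives a barrier of 71.3 kcal/mol in electronic energy at B3LYP-D3/TZVP in the gas phase (above the reactant as the data set optimised it on its own). Between the two sides it gives a reaction energy of 17.4 kcal/mol in electronic energy at B3LYP-D3/TZVP in the gas phase (between the molecules of the two sides, each as the data set optimised it on its own). For the way back it gives a 53.9 kcal/mol reverse barrier in electronic energy at B3LYP-D3/TZVP in the gas phase (above the product as the data set optimised it on its own).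

Now we go through the items one by one. On the height: the blind forecast of 52.0 kcal/mol for the barrier in electronic energy at B3LYP-D3/TZVP in the gas phase (above the reactant as the data set optimised it on its own) came out 19.3 kcal/mol too low. On the bond that forms: the blind forecast of 2.05 Å for C3-C5 at the transition state came out 0.30 Å too short. On the bond that breaks: the forecast of 2.20 Å for C3-C4 came out 0.03 Å too long, which counts as a hit. On where the saddle point lies: the blind forecast that the transition state would be late does not hold: this is a central transition state.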